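Notes to self on `O/[CH:9]=[CH:8]\[N:5]=[CH:2]\O>>O[CH:9]1[N:5]2[CH:8]1[CH:2]2O`. Start with what the drawing shows. The reactant `O/[CH:9]=[CH:8]\[N:5]=[CH:2]\O` is an open chain of four reacting atoms, C9, C8, N5 and C2. A hydroxyl group sits on C9 and another on C2, so each end of the chain carries one. C8 and N5 are the inner atoms and are joined by a single bond as drawn. In the product `O[CH:9]1[CH:8]2[CH:2](O)[N:5]12` C2-C8 forms and C9-N5 forms, while C9-C8 drops to a single bond and C2-N5 drops to a single bond. The result is two three-membered rings fused along the link between N5 and C8. The hydroxyl groups stay where they were.

What would one expect from the structures alone? The forecaster reasoned that the closure is a crossed addition of two double bonds inside one molecule. It reasoned that such a closure has the wrong orbital symmetry when both bonds are made at once. The forecaster thought the product, with its two small fused rings, should cost a great deal of energy, so the transition state should be late. On the sequence, the forecaster argued that the hydroxyl group on C9 would push electron density onto C8, and that C2 would be the electrophilic end with N5 able to take up negative charge. It therefore expected C8 to attack C2 first, with charge separating between C9 and N5. The lone pair on N5 was expected to close onto C9 only afterwards, as a distinct second stage behind a single transition state. The forecaster expected the barrier to exceed that of ordinary pericyclic steps.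

Now the path itself. Conventions once: what follows is electronic energy at B3LYP-D3(BJ)/def2-SVP in the gas phase wherever nothing else is named, with each barrier counted from the minimum at the reactant end of the path, and the bond orders are of Wiberg's kind, in the IAO basis.

Begin at the reactant end of the stretch and look at the two gaps that have to close: at 2% of the stretch of the path in which the bonds change the electronic energy at B3LYP-D3(BJ)/def2-SVP in the gas phase is 31.6 kcal/mol above the minimum at the reactant end of the path, with C2-C8 at 2.12 Å (bond order 0.06), C9-N5 at 2.50 Å (0.08).

Next question: how high is the top? The calculation finds a 76.0 kcal/mol barrier in electronic energy above the minimum at the reactant end of the path at B3LYP-D3(BJ)/def2-SVP in the gas phase. Re-evaluated on the same geometries, the top is a 71.6 kcal/mol barrier in electronic energy above the minimum at the reactant end of the path at ωB97M-V/def2-TZVP//B3LYP-D3(BJ)/def2-SVP in the gas phase. On the height, the blind forecast of 45.0 kcal/mol for the barrier in electronic energy above the minimum at the reactant end of the path at B3LYP-D3(BJ)/def2-SVP in the gas phase came out 31.0 kcal/mol too low.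

Where along the stretch does that top sit? The transition state comes at 63% of the stretch of the path in which the bonds change. The blind forecast that the transition state would be late does not hold: judged by how far the bond changes have come, the transition state is central.

Do the two new bonds come in side by side? The two halfway marks to note: C2-C8 is half changed at 44% of the stretch of the path in which the bonds change, and C9-N5 is half changed at 72% of that stretch. As for the sequence, the blind forecast that C2-C8 would change before C9-N5 along the path holds: along the path C9-N5 lags behind C2-C8.

What about the number of stages? Regarding the shape of the path, the forecast that the path would run in two stages does not hold: the path runs in one stage.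

Finally the product end, where both gaps and the energy are worth writing down for later: at 100% of the stretch of the path in which the bonds change the electronic energy at B3LYP-D3(BJ)/def2-SVP in the gas phase is 45.8 kcal/mol above the minimum at the reactant end of the path, with C2-C8 at 1.47 Å (bond order 0.96), C9-N5 at 1.60 Å (0.85).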